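What happens to the atoms in `FC(F)(F)c1cccc([C:5]#[N+:1][O-:4])c1.C[C:6](F)=[CH2:9]>>C[C@@:6]1(F)[O:4][N:1]=[C:5](c2cccc(C(F)(F)F)c2)[CH2:9]1`, and how do the two sides of this step stand to each other?

On C5 of the nitrile oxide `[O-:4][N+:1]#[C:5]c1cccc(C(F)(F)F)c1` sits a phenyl ring with a trifluoromethyl group meta to C5, and next to C5 stands N1, joined to it by a triple bond and bearing O4. N1 carries a formal plus charge and O4 a formal minus charge. On C6 of the alkene `[CH2:9]=[C:6](C)F` sit one fluorine atom and one methyl group, while C9, at the far end of the double bond, is a methylene end. The right-hand side holds one molecule, `C[C@]1(F)CC(c2cccc(C(F)(F)F)c2)=NO1`.

As drawn, from left to right, this step is a 1,3-dipolar cycloaddition of a nitrile oxide to an alkene.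

Two bonds form. C5-C9 is a new bond between the carbon of the nitrile oxide and the methylene end of the alkene. O4-C6 is a new bond between the oxygen and the carbon that bears the fluorine atom and the methyl group. The drawing pairs the atoms in this one way: oxygen to the fluorinated carbon, carbon to carbon at the methylene end. These two bonds close a five-membered ring of O4, N1, C5, C9 and C6. No two atoms joined on the left are parted on the right; what is gone is multiple bonding. C9-C6 drops to a single bond. The triple bond C5-N1 appears as a double bond on the product side. The formal charges on N1 and O4 are gone, and the product is drawn neutral. C6 is a stereocentre in the product, drawn in one configuration.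

In this class two molecules become one; both reaction energies are differences between the separate, relaxed molecules of the two sides, product side less reactant side; the level is B3LYP-D3(BJ)/def2-SVP in the gas phase, for geometries and harmonic frequencies too; free energies are for ideal gases at 298.15 K, each species at 1 atm. This step's reaction energy: -51.7 kcal/mol in electronic energy, -33.7 kcal/mol in free energy; the correction is +18.0 kcal/mol. +15.4 kcal/mol is the entropy term by itself: two freely moving molecules have become one, which trades translation and rotation for vibration; zero-point energy and thermal enthalpy make up the other +2.6 kcal/mol of the correction. Class aside, over 22,021 computed steps in which two molecules become one, none larger than 28 non-hydrogen atoms, the corrections have their median at +18.1 kcal/mol; +16.1 kcal/mol to +19.7 kcal/mol holds four in five; so a step of no known class is estimated by its electronic reaction energy plus 18.1 kcal/mol, with 2.0 kcal/mol as the margin. That margin comes from the classes counted, most of them cycloadditions, and does not hold for every class: many steps that join two molecules add only about 15 kcal/mol. In this one class 1,539 steps are counted: median correction +17.3 kcal/mol, four fifths of them between +15.4 kcal/mol and +18.5 kcal/mol; this step lies inside that range. The reaction energy in free energy of a further step of this class is estimated by its electronic reaction energy plus 17.3 kcal/mol, the margin being 1.9 kcal/mol, that range's farthest reach from its median; such a margin covers the correction alone and says nothing of how accurate either reaction energy is. Worked on this step, the rule by the count of molecules gives -33.6 kcal/mol; computed: -33.7 kcal/mol; 0.1 kcal/mol apart, inside the count's margin of 2.0 kcal/mol. The class's rule yields -51.7 kcal/mol plus 17.3 kcal/mol, that is -34.4 kcal/mol, and leaves 0.7 kcal/mol to the computed -33.7 kcal/mol: inside the class's margin of 1.9 kcal/mol; of the two the rule by the count of molecules lands nearer. With the geometries unchanged, a better level, ωB97M-V/def2-TZVP, gives this step an electronic reaction energy of -58.8 kcal/mol.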